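`C[C:6]1=[C:4](c2ccccn2)[CH2:1]C[CH2:8]1`

What does changing the group on C4 do to the barrier when these cyclopentenes lose dihydrogen?

Good question, and the place to begin is the drawing. Look at the 2-pyridyl member with its labels, `C[C:6]1=[C:4](c2ccccn2)[CH2:1]C[CH2:8]1`. C4 carries the 2-pyridyl ring, and C6, at the other end of the ring double bond, carries a methyl group. C1 is bonded to C4 and bears H1, while C8 is bonded to C6 and bears H8. Both C1 and C8 are ring methylene carbons, and a third methylene links them. Every reactant in the series has this same ring and this same methyl group, and only the group on C4 changes.

Now the change as drawn: `C[C:6]1=[C:4](c2ccccn2)[CH2:1]C[CH2:8]1>>C[C:6]1=[CH:8]C[CH:1]=[C:4]1c1ccccn1.[H][H]`. H1-C1 and C8-H8 break and H1-H8 forms. In the same step C1-C4 and C6-C8 rise to double bonds, and C4-C6 drops to a single bond. The ring that remains, `CC1=CCC=C1c1ccccn1`, is a cyclopentadiene, and dihydrogen is the second product. The same bonds form and break in all eight members.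

The varied group therefore stands directly on C4, bonded to C1, one of the two carbons that give up a hydrogen. We can sort the eight by the atom that joins the group to C4. A six-membered ring attaches through a ring carbon in the 2-pyridyl, 4-methylphenyl, 3-pyridyl and 4-pyridyl members, and the three pyridyl members differ in where the ring nitrogen stands relative to the point of attachment. A saturated carbon attaches in the difluoromethyl, isopropyl and cyclopentyl members, and the carbon of the difluoromethyl group carries two fluorines. Oxygen attaches in the phenoxy member, with a phenyl ring on the far side of that oxygen.

From these drawings alone, what would one predict? A forecaster reasoned that the group on C4 would act through the conjugation of the developing diene. The forecaster expected that aryl rings would help most because they would extend that system. The 4-methylphenyl ring should give the lowest barrier, being electron-rich and free to conjugate. The forecaster argued that the pyridyl rings would conjugate equally but would be electron-poorer. The 3-pyridyl ring should come next, with its nitrogen out of direct conjugation with C4. The 4-pyridyl and then the 2-pyridyl ring should stand slightly higher. The phenoxy group was thought to give an intermediate effect because its oxygen would donate while its ring would be insulated. The forecaster judged that cyclopentyl and then isopropyl would offer only weak help. The difluoromethyl group should give the highest barrier of all since it would withdraw electrons inductively.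

Now for the calculation. Unless something else is named, an energy here is an electronic energy at ωB97M-V/def2-TZVP on geometries from B3LYP-D3(BJ)/def2-SVP in the gas phase and a barrier is counted from the minimum at the reactant end of the path. The blind forecast that the barriers would rise in the order the 4-methylphenyl member, the 3-pyridyl member, the 4-pyridyl member, the 2-pyridyl member, the phenoxy member, the cyclopentyl member, the isopropyl member and the difluoromethyl member does not hold: in rising order of the barrier in electronic energy above the minimum at the reactant end of the path at ωB97M-V/def2-TZVP//B3LYP-D3(BJ)/def2-SVP in the gas phase: the 4-methylphenyl member, 64.5 kcal/mol, and the 2-pyridyl member, 64.6 kcal/mol, and the 3-pyridyl member, 64.7 kcal/mol, and the isopropyl member, 64.9 kcal/mol, and the 4-pyridyl member, 65.2 kcal/mol, and the cyclopentyl member, 65.2 kcal/mol, about the same; the difluoromethyl member, 66.3 kcal/mol, and the phenoxy member, 66.4 kcal/mol, about the same. The whole series spans a range of 1.9 kcal/mol between the lowest and the highest value of the barrier in electronic energy above the minimum at the reactant end of the path at ωB97M-V/def2-TZVP//B3LYP-D3(BJ)/def2-SVP in the gas phase in the series.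

Does the reaction energy go along with the barrier? In rising order of the reaction energy in electronic energy between the minima at the two ends of the path at ωB97M-V/def2-TZVP//B3LYP-D3(BJ)/def2-SVP in the gas phase: the isopropyl member, 30.9 kcal/mol, and the cyclopentyl member, 31.0 kcal/mol, and the 2-pyridyl member, 31.6 kcal/mol, and the 3-pyridyl member, 31.8 kcal/mol, and the 4-methylphenyl member, 31.8 kcal/mol, and the 4-pyridyl member, 31.8 kcal/mol, and the phenoxy member, 31.8 kcal/mol, about the same; the difluoromethyl member, 33.0 kcal/mol. Across the series the barrier in electronic energy above the minimum at the reactant end of the path at ωB97M-V/def2-TZVP//B3LYP-D3(BJ)/def2-SVP in the gas phase shows no usable straight-line relation with the reaction energy in electronic energy between the minima at the two ends of the path at ωB97M-V/def2-TZVP//B3LYP-D3(BJ)/def2-SVP in the gas phase.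

Let us turn to the transition states themselves. For these, by bond order is meant the Wiberg bond order in the IAO basis, at B3LYP-D3(BJ)/def2-SVP. The transition state is central in all eight members. On average the three forming and breaking bonds stand at 54% of their change in bond order at the transition state of the isopropyl member, and on average the three forming and breaking bonds stand at 55% of their change in bond order at the transition state of the 4-methylphenyl member.

What do the distances look like at the saddle point? The optimised structure with the tolyl-type ring, the 4-methylphenyl member, has H1-H8 at 0.99 Å and H1-C1 at 1.57 Å and C8-H8 at 1.59 Å. The isopropyl structure has H1-H8 at 1.00 Å and H1-C1 at 1.57 Å and C8-H8 at 1.57 Å at the transition state of the isopropyl member. The difluoromethyl structure has H1-H8 at 0.99 Å and H1-C1 at 1.56 Å and C8-H8 at 1.57 Å at the transition state of the difluoromethyl member.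

Back at the member we drew at the start, the calculation has H1-H8 at 0.99 Å and H1-C1 at 1.57 Å and C8-H8 at 1.59 Å at the transition state of the 2-pyridyl member. Comparing the two carbon-hydrogen bonds there, at the transition state of the 2-pyridyl member, C8-H8 and H1-C1 are about equally far along.

Finally, how evenly do the bonds change? Two members can stand for the series here, with a synchronicity of 0.94 at the transition state of the 2-pyridyl member and a synchronicity of 0.95 at the transition state of the difluoromethyl member.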